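In `Fc1c(F)c(F)c(C[C:2]#[CH:8])c(F)c1F.C1CO[BH:3]O1>>Fc1c(F)c(F)c(C/[CH:2]=[CH:8]/[B:3]2OCCO2)c(F)c1F` the bonds to make are C8-B3 and C2-H3, and the bond to break is B3-H3. As drawn, from left to right, this step is a hydroboration of an alkyne by a free monomeric borane, boron and hydrogen adding to one side over four centres. Partner A is `[CH:8]#[C:2]Cc1c(F)c(F)c(F)c(F)c1F`, which bears C2 and C8, and partner B is `[BH:3]1OCCO1`, which bears B3 and H3.

Start with what stands next to the reacting atoms. C8 is the end carbon of the alkyne and keeps its own hydrogen. C2 is the inner alkyne carbon, and a methylene group links it to a benzene ring with five fluorines on it. Partner B is a five-membered ring of boron, two oxygens and two carbons. In the product, the former H3 sits on C2 and B3 sits on C8, and the triple bond between those two carbons has become a double bond.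

The drawing leaves several things open. Does boron reach C8 in step with hydrogen reaching C2? How much has the B3-H3 bond stretched at the top of the path? Which partner gives up electrons? What does each partner pay to get into shape, and how high is the climb?

Begin with the saddle point itself. The optimised structure has lengths of 1.75 Å for C8-B3 and 1.69 Å for C2-H3 and 1.27 Å for B3-H3 at the transition state, and it shows a single imaginary frequency of 666i cm-1. Which atom does the moving in that mode? Of the stretching of the three forming and breaking bonds in the imaginary mode, C2-H3 makes up 82%. For comparison, partner B starts with B3-H3 at 1.20 Å at the reactant end of the path, and the path closes with C8-B3 at 1.55 Å at the product end of the path and C2-H3 at 1.10 Å.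

Bond orders give a second view of the same structure; the charges are IAO charges and the bond orders are of Wiberg's kind, in the IAO basis, at B3LYP-D3(BJ)/def2-SVP. Which of the two new bonds has come further? At the transition state, C8-B3 is further along than C2-H3, because the bond order of C8-B3 at the transition state, 0.54, is larger than that of C2-H3, 0.17. Put as progress, C8-B3 has covered 53% of the way to its product bond order at the transition state, and C2-H3 has covered 18% of the way to its product bond order. For the bond being broken, B3-H3 has covered 31% of the way to its product bond order. Where does that place the saddle point between the two ends? On average the three forming and breaking bonds stand at 34% of their change in bond order, and this is an early transition state. As for its course, the path runs in one stage, with a synchronicity of 0.72 at the transition state.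

Now the electrons. Across the two partners, partner A has given up 0.22 e of charge at the transition state, and partner B has taken up 0.22 e of charge at the transition state. The frontier orbital gaps, taken alone, point to the opposite direction of flow: the gap from the HOMO of partner A to the LUMO of partner B at B3LYP-D3(BJ)/def2-SVP, 8.1 eV, is larger than the gap from the HOMO of partner B to the LUMO of partner A at B3LYP-D3(BJ)/def2-SVP, 6.6 eV.

Next comes the climb. Here energies are given in electronic energy at ωB97M-V/def2-TZVP//B3LYP-D3(BJ)/def2-SVP in the gas phase and a barrier is counted from the complex of the two partners, unless something else is named. The calculation gives a barrier of 40.3 kcal/mol at ωB97M-V/def2-TZVP//B3LYP-D3(BJ)/def2-SVP in the gas phase, in electronic energy, above the complex of the two partners.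

What does it cost to bend each partner into shape? The electronic distortion energy of partner B at B3LYP-D3(BJ)/def2-SVP in the gas phase, 28.0 kcal/mol, is larger than that of partner A, 9.8 kcal/mol. And what do the bent partners get back from each other? The 9.8 kcal/mol of electronic energy to distort partner A, the 28.0 kcal/mol of electronic energy to distort partner B and the electronic interaction energy of -7.0 kcal/mol between them add up to the barrier of 30.8 kcal/mol in electronic energy above the separated molecules at B3LYP-D3(BJ)/def2-SVP in the gas phase.

Where does the step end once the new bonds are complete? The path finishes with a reaction energy of -43.8 kcal/mol at ωB97M-V/def2-TZVP//B3LYP-D3(BJ)/def2-SVP in the gas phase, in electronic energy, between the minima at the two ends of the path.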